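The question is which bonds change in `N#C[C:7]1=[C:9](c2ccc([N+](=O)[O-])cc2)[C@H:8]2O[C@@H:6]1[CH:3]=[CH:4]2>>N#C[C:7]#[C:9]c1ccc([N+](=O)[O-])cc1.o1[cH:8][cH:4][cH:3][cH:6]1`, how high the barrier of this step stands, and what to allow for on a next step of its class. C8-C9 and C6-C7 have to break; C7-C9 rises to a triple bond, C8-C4 and C3-C6 each rise to a double bond, and C4-C3 drops to a single bond. As drawn, from left to right, this step is a retro-Diels-Alder loss of an alkyne from a 7-oxanorbornadiene to a furan. The reactant is a bicycle: a six-membered carbon ring spanned by one oxygen bridge, which leaves two five-membered rings that share that oxygen. C6 and C8 are the bridgeheads; each carries one hydrogen and is bonded to the oxygen. Two carbon bridges of two atoms each run between them. One bridge is the double bond C7-C9, with C7 bonded to C6 and C9 bonded to C8. C7 bears the cyano group, and C9 bears a phenyl ring with a nitro group in the para position. The other bridge is the double bond C4-C3, with C4 bonded to C8 and C3 bonded to C6; C3 and C4 each carry one hydrogen. What is new is the carbon-carbon triple bond of the alkyne `N#C[C:7]#[C:9]c1ccc([N+](=O)[O-])cc1`, with the cyano group on C7 and the nitrophenyl ring on C9, and the furan ring of `[cH:3]1[cH:4][cH:8]o[cH:6]1`, in which the oxygen links C6 and C8, and each of these two atoms now bears one hydrogen and a double bond. Counted from the reactant at its lowest located minimum: electronic energies, gas phase, geometries from B3LYP-D3(BJ)/def2-SVP throughout. At B3LYP/def2-SVP this step's barrier is 32.6 kcal/mol, at B3LYP-D3(BJ)/def2-SVP 33.4 kcal/mol: a move by +0.8 kcal/mol. The 153 steps of its class computed alike show -0.1 kcal/mol in the median for that change, eight of ten between -0.5 kcal/mol and +0.7 kcal/mol: this step lies over the upper end of that span. A small median move, -0.1 kcal/mol: on a next step of this class computed alike allow for 0.8 kcal/mol around the barrier at B3LYP/def2-SVP with the median added: so near the sum came to the barrier at B3LYP-D3(BJ)/def2-SVP in eight of ten or more of these steps. This step's own sum, 32.5 kcal/mol, misses its barrier at B3LYP-D3(BJ)/def2-SVP by 0.9 kcal/mol: more than the allowance.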